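The question is how the four paths that join the diene `F/[CH:3]=[CH:7]/[CH:1]=[CH2:2]` and the dienophile `O=C[C:6](Cl)=[CH2:5]` compare at their transition states.

All four paths share their starting structures and the same kind of change. C3 carries the fluorine and C2 is the methylene end of the diene; C6 carries the chlorine and the formyl group, and C5 is the methylene end of the dienophile. Each path joins the two diene ends to the two dienophile carbons, so two bonds form and a six-membered ring closes. In the same step, C1-C7 rises to a double bond, and C2-C1, C7-C3 and C5-C6 each drop to a single bond. At each transition state the reacting atoms form a ring of six atoms, and the non-reacting carbonyl group on C6 is s-cis.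

The fork lies in which ends meet. On the two ortho paths C2-C5 and C3-C6 form, and the carbons bearing fluorine and chlorine become ring neighbours. On the two meta paths C2-C6 and C3-C5 form, and C5 stands between those two carbons in the ring. Within each pair the paths go by the names exo and endo, which say whether the formyl group points away from the diene's two inner carbons or towards them. The exo ortho path leads to `O=C[C@@]1(Cl)CCC=C[C@@H]1F`, the endo meta path to `O=C[C@@]1(Cl)CC=C[C@@H](F)C1`, the exo meta path to `O=C[C@]1(Cl)CC=C[C@@H](F)C1` and the endo ortho path to `O=C[C@]1(Cl)CCC=C[C@@H]1F`.

How far have the two new bonds come at each transition state, how high is each barrier, and how evenly do the two bonds grow? The charges are IAO charges and the bond orders are of Wiberg's kind, in the IAO basis, at B3LYP-D3(BJ)/def2-SVP.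

The four paths are taken in turn. On average the two forming bonds stand at 32% of their change in bond order at the transition state of the exo ortho path. For the energies, the level is ωB97M-V/def2-TZVP//B3LYP-D3(BJ)/def2-SVP in the gas phase, the energies are given in electronic energy and a barrier is counted from the separated molecules, unless something else is named. That path has a 16.1 kcal/mol barrier in electronic energy above the separated molecules at ωB97M-V/def2-TZVP//B3LYP-D3(BJ)/def2-SVP in the gas phase on the exo ortho path. Next, on average the two forming bonds stand at 33% of their change in bond order at the transition state of the endo meta path. This path shows a 16.2 kcal/mol barrier in electronic energy above the separated molecules at ωB97M-V/def2-TZVP//B3LYP-D3(BJ)/def2-SVP in the gas phase on the endo meta path. Then on average the two forming bonds stand at 34% of their change in bond order at the transition state of the exo meta path. The path comes to a 16.9 kcal/mol barrier in electronic energy above the separated molecules at ωB97M-V/def2-TZVP//B3LYP-D3(BJ)/def2-SVP in the gas phase on the exo meta path. Lastly, on average the two forming bonds stand at 32% of their change in bond order at the transition state of the endo ortho path. Here the calculation finds a 15.2 kcal/mol barrier in electronic energy above the separated molecules at ωB97M-V/def2-TZVP//B3LYP-D3(BJ)/def2-SVP in the gas phase on the endo ortho path.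

What do the barriers give for the two ortho paths? The barrier in electronic energy above the separated molecules at ωB97M-V/def2-TZVP//B3LYP-D3(BJ)/def2-SVP in the gas phase of the exo ortho path and that of the endo ortho path lie 0.9 kcal/mol apart, which counts as about the same. As to a verdict, the endo ortho path and the exo ortho path lie too close to name a winner. For the two meta paths, the barrier in electronic energy above the separated molecules at ωB97M-V/def2-TZVP//B3LYP-D3(BJ)/def2-SVP in the gas phase on the exo meta path, 16.9 kcal/mol, and that on the endo meta path, 16.2 kcal/mol, are about the same. The series as a whole shows a range of 1.7 kcal/mol between the lowest and the highest value of the barrier in electronic energy above the separated molecules at ωB97M-V/def2-TZVP//B3LYP-D3(BJ)/def2-SVP in the gas phase in the series.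

What sets the transition states apart? The first thing to ask is how evenly the two new bonds have grown. In rising order of the synchronicity at the transition state: the endo ortho path, 0.50, and the exo ortho path, 0.51, about the same; the endo meta path, 0.64, and the exo meta path, 0.65, about the same. Which of the two new bonds has come further on each path? For the ortho pair, at the transition state of the exo ortho path, C3-C6 is less advanced than C2-C5, and at the transition state of the endo ortho path, C3-C6 is less advanced than C2-C5. For the meta pair, at the transition state of the exo meta path, C2-C6 is less advanced than C3-C5, and C3-C5 is further along than C2-C6 at the transition state of the endo meta path. Where on the path do these saddle points stand? The transition state is early in all four paths. For the finished rings, in rising order of the reaction energy in electronic energy between the separate, relaxed molecules of the two sides at ωB97M-V/def2-TZVP//B3LYP-D3(BJ)/def2-SVP in the gas phase: the endo meta path, -48.9 kcal/mol, and the exo meta path, -48.9 kcal/mol, and the endo ortho path, -48.4 kcal/mol, about the same; the exo ortho path, -46.9 kcal/mol.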